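At the reactant end of the path, before any bond has started to change, the step stands as `C1CC1[N+:6]([CH-:7][CH:5]=[CH2:4])=[CH2:9]>>C1CC1[N:6]1[CH:7]=[CH:5][CH2:4][CH2:9]1`. The step drawn here, read from left to right, is a 1,5-electrocyclisation of a C-vinyl azomethine ylide.

The reactant, `C1CC1[N+:6]([CH-:7][CH:5]=[CH2:4])=[CH2:9]`, is an open molecule whose five labelled atoms form a chain, running C9, N6, C7, C5, C4. C9 is a methylene end, joined to N6 by a double bond. N6 carries the formal positive charge. Besides its two links in the chain, it bears a cyclopropyl group, a three-membered carbon ring whose atoms have no labels. C7, the central atom of the chain, carries the formal negative charge and one hydrogen. It is joined to N6 on one side and to the vinyl group on the other. That vinyl group is made up of C5, with one hydrogen, and C4, the second methylene end, and a double bond links the two. Apart from hydrogens, the cyclopropyl group is the one substituent on the chain. It stands on N6, so it is next to both C9 and C7. C9 and C4, the two termini, each have two hydrogens and no further group, and four bonds separate them along the chain.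

The product, `[CH:5]1=[CH:7][N:6](C2CC2)[CH2:9][CH2:4]1`, carries no formal charge. It contains a five-membered ring made up of one nitrogen and four carbons. Reading from one drawing to the other, C9-C4 forms, and this is the one new bond of the step. It joins the two methylene ends, so the chain closes on itself. N6-C9 drops to a single bond. C5-C4 also drops to a single bond. C7-C5 rises to a double bond, which places the carbon-carbon double bond of the product next to the nitrogen. No bond is drawn as broken, and each carbon keeps its hydrogens. N6 now stands in the ring as a neutral nitrogen and still bears the cyclopropyl group, which is drawn alike on both sides of the arrow.

Energies are electronic, at B3LYP-D3(BJ)/def2-SVP in the gas phase, counted from the minimum at the reactant end of the path; how far a bond has come means the share made of its change in Wiberg bond order between the path's two ends. 10.7 kcal/mol is the barrier, -38.5 kcal/mol the reaction energy. The saddle point in numbers: C9-C4 2.47 Å (bond order 0.45). At the saddle point the forming bond has come 32% of its way; its class, 95 steps computed alike, has a median of 31%, with eight of ten from 30% to 33%: this step lies at the upper edge of that span, within a point of its end. Up to a reaction energy of -40.9 kcal/mol, their median, these steps make up the more downhill half, with saddle points at a median of 31%; the other half at 32%: within a point of each other: in this class the two halves do not part; this step is of the less downhill half. Over 154 classes computed alike the classes' saddle points lie at a median of 26% in the most downhill third of the classes, by their median reaction energies (-108.0 kcal/mol to -35.0 kcal/mol), of 39% in the middle third and of 51% in the third at the uphill end (-10.0 kcal/mol to +38.3 kcal/mol); this step's class, at -40.9 kcal/mol, stands in the first third; for related steps textbooks know this direction, the more downhill the earlier the saddle point, as the Hammond postulate. A next step of this step's class has 2 points to allow for around the class's median: eight of ten or more of its steps keep within that.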